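In `c1cc(ccc1C1CCCCC1)C(=O)N1[CH2:8][CH:3](C1)[O:6][C:5](C)=[O:1]>>[OH:1][C:5](C)=[O:6].C1C(CCCC1)c1ccc(C(N2C[CH:3]=[CH:8]2)=O)cc1`, O1-H8 has to form while O6-C3 and C8-H8 have to break. As drawn, the step is a loss of acetic acid from an acetate. The reactant holds a four-membered ring with one nitrogen atom, and that nitrogen bears the carbonyl group of a benzoyl unit with a cyclohexyl ring para to the carbonyl. C3 is the ring carbon that carries the acetate oxygen O6. C3 is joined directly to C8, and C8 is bonded to the ring nitrogen, so the hydrogen H8 sits on the carbon next to the one that gives up O6. The atom that takes up H8 is O1, the carbonyl oxygen of the same acetate group, and C5 is the carbon joining O1 and O6. In the drawn products, C5-O1 becomes a single bond, C5-O6 rises to a double bond, and C3-C8 becomes double inside the ring. The two oxygens of the acetate thus exchange roles.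

In what comes below, Wiberg bond orders come from GFN2-xTB. What do O6-C3 and C8-H8 look like at the saddle point? How much bonding does H8 share with O1 there, and what has become of the carbon-oxygen bonds around C5?

The two bonds that break show O6-C3 at 1.43 Å at the path's start and C8-H8 measuring 1.09 Å at the path's reactant end. Against these values the calculation places 1.21 Å for O1-H8 and 1.93 Å for O6-C3 and 1.40 Å for C8-H8 in the transition state. The three bonds drawn as forming or breaking appear as O1-H8 with a bond order of 0.45, C8-H8 with a bond order of 0.36 and O6-C3 with a bond order of 0.34. The acetate carbon and the ring pair give C5-O1 with a bond order of 1.40, C5-O6 with a bond order of 1.49 and C3-C8 with a bond order of 1.37. Acetic acid shows O1-H8 of length 0.97 Å at the product end.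

How high is this saddle point, and where does the step finish in energy? Coordinates and energies are those of the neural network potential OrbMol v2. The potential approximates ωB97M-V in def2-TZVPD. Every electronic energy includes a correction from a small network trained on like steps at the potential's target DFT level. From here on, gas-phase electronic energy is meant, measured from the minimum at the start of the path. The computation finds a 57.9 kcal/mol barrier. The step as drawn comes out with an energy of reaction of 14.6 kcal/mol between the two end minima, the products staying together as one complex. A single initial conformer lies behind the barrier. Zero-point energy is left out of the electronic energies, and a hydrogen moves in this step.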